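Notes to self on the formyl and propanoyl pair. Begin with the drawing: `CC(C)(C=O)[c:3]1[n:4][s:7][c:9](=O)[o:1]1>>CC(C)(C=O)[C:3]#[N+:4][S-:7].O=[C:9]=[O:1]`. The ring is five-membered. C3 bears a quaternary carbon with two methyl groups, and that carbon bears a carbonyl group. C3 is bonded to O1 and N4 in the ring, and S7 sits between N4 and C9. C9 carries the exocyclic oxygen and has O1 and S7 as its ring neighbours. The bonds that must break are C3-O1 and S7-C9. On the right of the arrow, C3 and N4 share a triple bond, S7 stays on N4, and C9 leaves with O1 as carbon dioxide.

The one change: the formyl member `CC(C)(C=O)[c:3]1[n:4][s:7][c:9](=O)[o:1]1` has a hydrogen on the carbonyl carbon, and the propanoyl member `CCC(=O)C(C)(C)[c:3]1[n:4][s:7][c:9](=O)[o:1]1` has an ethyl group there. That carbonyl carbon is two bonds away from C3, and neither it nor its new group is a reacting atom.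

The forecaster reasoned that the saturated quaternary carbon would keep either carbonyl out of conjugation with the ring. It reasoned that an alkyl group would make the ketone carbonyl a slightly weaker acceptor than the aldehyde. The propanoyl member should then leave C3 marginally richer in electron density. The forecaster argued that a slightly more donating substituent should ease the fragmentation by a small amount. The forecaster expected the two barriers to be about the same and the propanoyl barrier to be very slightly lower.

What follows is electronic energy at ωB97M-V/def2-TZVP on geometries from B3LYP-D3(BJ)/def2-SVP in the gas phase wherever nothing else is named, with each barrier counted from the reactant at its lowest located minimum. For the two barriers in the calculation, the blind forecast that the two barriers would come out about the same does not hold: the barrier in electronic energy above the reactant at its lowest located minimum at ωB97M-V/def2-TZVP//B3LYP-D3(BJ)/def2-SVP in the gas phase for the formyl member, 40.0 kcal/mol, is higher than that for the propanoyl member, 38.6 kcal/mol. As to the size of the gap, the blind forecast of 0.3 kcal/mol for the gap between the two barriers in electronic energy above the reactant at its lowest located minimum at ωB97M-V/def2-TZVP//B3LYP-D3(BJ)/def2-SVP in the gas phase came out 1.1 kcal/mol too small. Written as a difference, the barrier in electronic energy above the reactant at its lowest located minimum at ωB97M-V/def2-TZVP//B3LYP-D3(BJ)/def2-SVP in the gas phase of the formyl member lies 1.4 kcal/mol above that of the propanoyl member.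

Next, each transition state. The bond orders are of Wiberg's kind, in the IAO basis, at B3LYP-D3(BJ)/def2-SVP. C3 is the ring atom that carries the substituent, and C3-O1 is the bond to look at, then S7-C9. At the transition state of the formyl member, C3-O1 is further along than S7-C9, and C3-O1 is further along than S7-C9 at the transition state of the propanoyl member. Setting the two members side by side, the two members are about the same in the mean share of their change in bond order that the two breaking bonds have made, the share of its change in bond order that C3-O1 has made, the share of its change in bond order that S7-C9 has made and the synchronicity, all at the transition state. As for the place of the saddle point on the path, the transition state is late in both members.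

Now where the step ends, with carbon dioxide separated from the other fragment: the reaction energy in electronic energy between the separate, relaxed molecules of the two sides at ωB97M-V/def2-TZVP//B3LYP-D3(BJ)/def2-SVP in the gas phase for the propanoyl member, 22.1 kcal/mol, and that for the formyl member, 22.9 kcal/mol, are about the same. One thing to keep beside the gap from above: the barrier in electronic energy above the reactant at its lowest located minimum at B3LYP-D3(BJ)/def2-SVP in the gas phase for the formyl member, 33.1 kcal/mol, is higher than that for the propanoyl member, 31.9 kcal/mol.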